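What sits at the reacting atoms of the two molecules? In `C/[N:8]=[CH:7]\N` the carbon-nitrogen double bond C7-N8 carries a methyl group on N8, and C7 bears one hydrogen and an amino group. In `N#[C:2][NH:1]N` the cyano carbon C2 is bonded to N1, and N1 bears one hydrogen and an amino group. The step as drawn is `C/[N:8]=[CH:7]\N.N#[C:2][NH:1]N>>C[N:8]([C:2]#N)[CH:7](N)[NH:1]N`.

The class of this step gathers steps that start from two molecules, drawn from a public data set and recomputed at one level, in each of which, as here, two carbon-nitrogen bonds form, a carbon-nitrogen bond breaks and a carbon-nitrogen double bond becomes a single bond. Of a structure only the changing bonds, and which of them have an atom in common, decide on membership; 10 non-hydrogen atoms is the largest member's size.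

Which atoms take part? The reacting atoms come as two bonded pairs: C7 with N8 in the methyl-bearing molecule, and N1 with C2 in the cyano-bearing one.

Which bonds change within each pair? C7-N8 drops to a single bond, and N1-C2 breaks.

Which bonds join the two pairs? C7-N1 forms, and N8-C2 forms. Each new bond links an atom of one molecule to an atom of the other.

What do the four atoms make at the saddle point? There C7, N8, C2 and N1 form a ring of four atoms.

What is new in the product `C[N:8]([C:2]#N)[CH:7](N)[NH:1]N`? N8 now bears the cyano group as well as its methyl group and C7. C7 now carries four single bonds: to its hydrogen, its amino group, N8 and N1.

One level throughout, B3LYP-D3(BJ)/def2-SVP, gas phase, geometries and harmonic frequencies included; in this class two molecules meet at the saddle point; each barrier is taken from the separated molecules. Vibrations keep half a quantum each even at absolute zero: the zero-point energy; its change on the way to the saddle point goes into the barrier. This step's barrier: 38.8 kcal/mol in electronic energy, 40.4 kcal/mol with zero-point energy; the correction is +1.6 kcal/mol. In the 102 steps counted for this class the median correction is +1.2 kcal/mol, four in five from +0.1 kcal/mol to +1.9 kcal/mol; this step's correction lies inside that range. For a further step of the class: its electronic barrier plus 1.2 kcal/mol, margin 1.1 kcal/mol: enough in at least four of five counted steps. This step's own sum, 40.0 kcal/mol, misses the computed 40.4 kcal/mol by 0.4 kcal/mol: inside the margin.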